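Bonds to make and break in `CC(C)C[C@H:1]([CH3:2])[N+:9](C)(C)[O-:5]>>CC(C)C[CH:1]=[CH2:2].C[N:9](C)[OH:5]`: H2-O5 has to be made, H2-C2 and C1-N9 have to be broken, and C2-C1 rises to a double bond. The step drawn here, read from left to right, is a Cope elimination.

Left side, one molecule: `CC(C)C[C@H:1]([CH3:2])[N+:9](C)(C)[O-:5]`, a tertiary amine oxide. N9 carries a formal positive charge and O5 a formal negative charge, on neighbouring atoms of a molecule that is neutral overall. Right side, two molecules: the terminal alkene `C=CCC(C)C` and the hydroxylamine `CN(C)O`. Neither of them carries a formal charge.

H2 starts as one of the three hydrogens on C2, a methyl carbon. C2 and N9 both stand on C1, and O5 stands on N9, so the reacting atoms form one chain: H2, C2, C1, N9, O5. In the alkene, C2 is the methylene end with two hydrogens, and C1 is the inner alkene carbon with one hydrogen. O5 ends as the oxygen of a hydroxyl group on N9, and N9 ends as a neutral nitrogen. C1, whose bond to N9 breaks, also bears an isobutyl group, and N9 bears two methyl groups. C1 is drawn as a stereocentre on the left; the alkene on the right has none.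

Throughout this class one molecule becomes two; for both reaction energies the reactant side's energy is taken off the product side's: a difference between the separate, relaxed molecules of the two sides; everything here is at B3LYP-D3(BJ)/def2-SVP in the gas phase, the geometries and harmonic frequencies too. The correction of this step is -3.6 kcal/mol: its reaction energy is 6.3 kcal/mol in electronic energy and 2.7 kcal/mol with zero-point energy. Zero-point energy is what vibrations hold even at absolute zero; one molecule ends as two, so some vibrations have turned into free motion, and the product side holds less zero-point energy. Taking every class together, over 8,144 computed steps in which one molecule becomes two, none larger than 24 non-hydrogen atoms, the middle one of the corrections is -3.8 kcal/mol; four in five stay between -5.0 kcal/mol and -2.4 kcal/mol; for a step whose class is not counted, that gives: electronic reaction energy less 3.8 kcal/mol, margin 1.4 kcal/mol. In this one class 66 steps are counted: median correction -4.0 kcal/mol, four fifths of them between -4.3 kcal/mol and -3.6 kcal/mol; the step told here stands at the upper end of that range. The class's rule gives a further step's reaction energy with zero-point energy as its electronic reaction energy less 4.0 kcal/mol, give or take 0.4 kcal/mol (how far that range reaches from its median); a margin here is on the correction alone, not on the reaction energy's own accuracy. Here the rule by the count of molecules yields 2.5 kcal/mol and the calculation 2.7 kcal/mol: a gap of 0.2 kcal/mol, inside that rule's margin of 1.4 kcal/mol. By the class's median, 6.3 kcal/mol less 4.0 kcal/mol, the estimate for this step is 2.3 kcal/mol: a gap of 0.4 kcal/mol to the computed 2.7 kcal/mol, inside the class's margin of 0.4 kcal/mol; the nearer estimate is the coarser one.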